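Look at the azide as drawn, `CC(C)[N:1]=[N+:3]=[N-:4]`. An isopropyl group sits on N1, N3 stands in the middle of the chain, and N4 at the other end carries no group at all. Now look at the alkene, `CC/[CH:9]=[CH:2]/C`. Its double bond joins C9 and C2. C9 bears an ethyl group, C2 bears a methyl group, and each of the two carbons also holds one hydrogen. What do you notice? Each molecule has two different ends, and you should keep that in mind as we go.

What has to happen here? Each end of the azide takes one end of the double bond, and a ring of five atoms closes. How many ways can that be done? Two. Here is path 2, `CC(C)[N:1]=[N+:3]=[N-:4].CC/[CH:9]=[CH:2]/C>>CC[C@@H:9]1[N:1](C(C)C)[N:3]=[N:4][C@H:2]1C`: N1-C9 forms and N4-C2 forms. The product is `CC[C@H]1[C@H](C)N=NN1C(C)C`, with the nitrogen that bears the isopropyl group bonded to the carbon that bears the ethyl group. Here is path 1, `CC(C)[N:1]=[N+:3]=[N-:4].CC/[CH:9]=[CH:2]/C>>CC[C@@H:9]1[N:4]=[N:3][N:1](C(C)C)[C@H:2]1C`: N1-C2 forms and N4-C9 forms. The product is `CC[C@@H:9]1[N:4]=[N:3][N:1](C(C)C)[C@H:2]1C`, where the same nitrogen is bonded to the carbon that bears the methyl group. On either path N1-N3 drops to a single bond, and C9-C2 drops to a single bond.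

That leaves you with open questions. How long are the new bonds at each transition state? How high is each barrier? And what tells the two transition states apart?

A word on the terms you will meet: bond orders are Wiberg bond orders in the IAO basis and charges are IAO charges, at B3LYP-D3(BJ)/def2-SVP. Take path 2 and ask how far its two new bonds have come. The optimised structure has N1-C9 at 2.17 Å and N4-C2 at 2.14 Å at the transition state of path 2. Now take the rival structure, where the partners are turned end for end: N1-C2 at the transition state of path 1, 2.18 Å, is longer than N4-C9, 2.13 Å. Where do these two structures stand along their paths? The transition state is early in both paths.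

Now for the energies, and you need the convention: what follows is electronic energy at ωB97M-V/def2-TZVP on geometries from B3LYP-D3(BJ)/def2-SVP in the gas phase, with each barrier counted from the separated molecules, wherever nothing else is named. How high is each barrier? The barrier in electronic energy above the separated molecules at ωB97M-V/def2-TZVP//B3LYP-D3(BJ)/def2-SVP in the gas phase on path 1, 21.1 kcal/mol, and that on path 2, 21.1 kcal/mol, are about the same. Can you put that as a single gap? Yes: the barrier in electronic energy above the separated molecules at ωB97M-V/def2-TZVP//B3LYP-D3(BJ)/def2-SVP in the gas phase of path 2 and that of path 1 lie 0.0 kcal/mol apart, which counts as about the same. And the verdict between the two? Path 2 and path 1 lie too close to name a winner.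

What about the two ring products, measured against the starting molecules? The reaction energy in electronic energy between the separate, relaxed molecules of the two sides at ωB97M-V/def2-TZVP//B3LYP-D3(BJ)/def2-SVP in the gas phase on path 1, -32.1 kcal/mol, and that on path 2, -31.6 kcal/mol, are about the same.

Next, the charges at the two saddle points. Start with the nitrogen ends of the azide: the two paths are about the same in the charge on N1 and the charge on N4, all at the transition state. So turn to the two carbons, which are where each path has its own numbers. Path 2 shows C9 with a charge of -0.09 e at the transition state of path 2 and C2 with a charge of -0.13 e. Path 1 shows C2 with a charge of -0.08 e at the transition state of path 1 and C9 with a charge of -0.14 e. Compare them carbon by carbon, and note which nitrogen each carbon is meeting on each path.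

One more pair of barriers remains for you to set beside the first pair: the barrier in electronic energy above the separated molecules at B3LYP-D3(BJ)/def2-SVP in the gas phase on path 1, 14.5 kcal/mol, and that on path 2, 14.6 kcal/mol, are about the same.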